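The forecaster could see the two structures, the labelled atoms and the bonds that change, together with the level and the medium of the question. No number of the calculation was open to it.

As drawn, from left to right, this step is a 1,3-dipolar cycloaddition of a nitrile oxide to an alkene.

Partner A is `C=C[C:9]#[N+:8][O-:6]`, which bears O6, N8 and C9, and partner B is `COC(=O)[C:5]1=[CH:3]CCC1=O`, which bears C3 and C5. In partner A the chain runs from the vinyl group through C9 to N8 and on to O6, with the formal positive charge on N8 and the negative one on O6. In partner B the double bond between C3 and C5 lies in a ring of five atoms. C5 bears the ester group and is joined to the ring ketone carbon, while C3 bears one hydrogen. Two bonds form, C9-C3 and O6-C5, and the product carries a new ring of five atoms.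

Where should these two bonds stand at the saddle point? The forecaster reasoned that the ketone and the ester on C5 would leave C3 as the electrophilic site. It mistook the dipole carbon C9 for the nucleophilic end, which in a nitrile oxide is the oxygen, and so expected C9 to bond to C3 first. The forecaster thought O6 would reach C5 late and from a distance, since C5 would become a quaternary centre. It expected C9-C3 to be the shorter distance at the transition state and O6-C5 the longer.

How far along the path should the saddle point lie? The forecaster argued that two pi bonds would be traded for two sigma bonds. It expected a strongly exothermic step and an early transition state with the ring only partly closed.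

How high should the barrier be? The forecaster expected the vinyl group on C9 to lower it by conjugating with the dipole. The forecaster judged that the complex of the two partners would already have paid for part of the lost translational and rotational freedom.

What does the saddle point look like in the calculation? The optimised structure has a C9-C3 distance of 2.10 Å at the transition state. The forecast of 2.20 Å for C9-C3 came out 0.10 Å too long, which counts as a hit.

At the oxygen end of the ring, the same structure shows an O6-C5 distance of 2.41 Å. The forecast of 2.45 Å for O6-C5 came out 0.04 Å too long, which counts as a hit. For comparison, the closed ring has a C9-C3 distance of 1.51 Å at the product end of the path and an O6-C5 distance of 1.45 Å.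

How far have the bonds come at that point? By bond order is meant the Wiberg bond order in the IAO basis, by charge the IAO charge, at B3LYP-D3(BJ)/def2-SVP. The calculation finds a C9-C3 bond order of 0.35 at the transition state and an O6-C5 bond order of 0.16. The other three bonds of the ring stand at a C9-N8 bond order of 2.00, a C3-C5 bond order of 1.48 and an N8-O6 bond order of 1.46. C9-C3 has covered 36% of the way to its product bond order, and O6-C5 has covered 18% of the way to its product bond order. On average the two forming bonds stand at 27% of their change in bond order. On the look of the saddle point, the blind forecast that the transition state would be early holds: the transition state is early.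

Which pair of frontier orbitals lies closer? Partner A has the HOMO of partner A at -6.7 eV at B3LYP-D3(BJ)/def2-SVP and the LUMO of partner A at -1.6 eV at B3LYP-D3(BJ)/def2-SVP. Partner B has the HOMO of partner B at -6.8 eV at B3LYP-D3(BJ)/def2-SVP and the LUMO of partner B at -1.9 eV at B3LYP-D3(BJ)/def2-SVP. Across the two molecules, the gap from the HOMO of partner B to the LUMO of partner A at B3LYP-D3(BJ)/def2-SVP, 5.2 eV, is larger than the gap from the HOMO of partner A to the LUMO of partner B at B3LYP-D3(BJ)/def2-SVP, 4.8 eV.

What does it cost to reach this structure? What follows is free energy (low modes after Grimme, 1 atm) at ωB97M-V/def2-TZVP on geometries from B3LYP-D3(BJ)/def2-SVP in the gas phase wherever nothing else is named, with each barrier counted from the complex of the two partners. Bringing each partner into its shape at the saddle point has a price, and the electronic distortion energy of partner A at B3LYP-D3(BJ)/def2-SVP in the gas phase, 16.8 kcal/mol, is larger than that of partner B, 6.1 kcal/mol. Against that stands an electronic interaction energy of -17.2 kcal/mol between the two distorted partners at the transition state at B3LYP-D3(BJ)/def2-SVP in the gas phase. The 16.8 kcal/mol of electronic energy to distort partner A, the 6.1 kcal/mol of electronic energy to distort partner B and the electronic interaction energy of -17.2 kcal/mol between them add up to the barrier of 5.7 kcal/mol in electronic energy above the separated molecules at B3LYP-D3(BJ)/def2-SVP in the gas phase.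

Across the whole step lies a reaction energy of -30.6 kcal/mol in free energy (low modes after Grimme, 1 atm) between the minima at the two ends of the path at ωB97M-V/def2-TZVP//B3LYP-D3(BJ)/def2-SVP in the gas phase. The climb itself comes to a barrier of 21.4 kcal/mol in free energy (low modes after Grimme, 1 atm) above the complex of the two partners at ωB97M-V/def2-TZVP//B3LYP-D3(BJ)/def2-SVP in the gas phase. The blind forecast of 17.0 kcal/mol for the barrier in free energy (low modes after Grimme, 1 atm) above the complex of the two partners at ωB97M-V/def2-TZVP//B3LYP-D3(BJ)/def2-SVP in the gas phase came out 4.4 kcal/mol too low.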